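Take the step as drawn: `C[C-:9](C)/[NH+:7]=[C:4](/N)[N:2](C)[CH3:6]>>C[C:9](C)([NH:7]/[C:4](N)=[N:2]/C)[CH3:6]`. C9 carries a formal negative charge and two methyl groups, and it is bonded to N7, which carries a formal positive charge and one hydrogen. N7 stands in a double bond to C4. C4 also bears an amino group and N2, and N2 holds two methyl groups, of which C6 is one. On the product side C9 carries three methyl groups, and the formal charges are gone.

Which bonds have to change? C9-C6 forms and C6-N2 breaks, so the methyl group C6 passes from N2 to C9. C4-N2 rises to a double bond, and C4-N7 drops to a single bond.

The drawing says nothing about what this costs. What has to be known is how high the saddle point between the two ends stands, and here that number comes with a level attached. The saddle point and the minima on both sides were optimised at B3LYP-D3(BJ)/def2-SVP; each other level here is a single point on those geometries. Three questions are open. How high is the barrier at the geometry's own level? What does the dispersion term do to it? And how far does the number differ at the other levels?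

Unless something else is named, an energy here is an electronic energy at B3LYP-D3(BJ)/def2-SVP in the gas phase, and a barrier is counted from the minimum at the reactant end of the path. The methyl transfer has to pass a barrier in electronic energy above the minimum at the reactant end of the path at B3LYP-D3(BJ)/def2-SVP in the gas phase that comes to 34.0 kcal/mol. The whole step comes with a -55.9 kcal/mol reaction energy in electronic energy between the minima at the two ends of the path at B3LYP-D3(BJ)/def2-SVP in the gas phase.

What remains once the dispersion term is taken away? The level that leaves the term out assigns the step a barrier in electronic energy above the minimum at the reactant end of the path at B3LYP/def2-SVP//B3LYP-D3(BJ)/def2-SVP in the gas phase that comes to 35.3 kcal/mol. The two ends of the step are then separated by a -55.4 kcal/mol reaction energy in electronic energy between the minima at the two ends of the path at B3LYP/def2-SVP//B3LYP-D3(BJ)/def2-SVP in the gas phase. At B3LYP-D3(BJ)/def2-SVP, in electronic energy, the D3(BJ) dispersion term lowers the barrier, counted from the minimum at the reactant end of the path, by 1.3 kcal/mol.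

Two levels remain, each a single point with its own functional and its own basis set. What does each say about this saddle point, and what about the two ends of the path? Taking the first of the two, the climb comes out as a barrier in electronic energy above the minimum at the reactant end of the path at M06-2X/def2-TZVP//B3LYP-D3(BJ)/def2-SVP in the gas phase that comes to 35.1 kcal/mol. The step then carries a -62.5 kcal/mol reaction energy in electronic energy between the minima at the two ends of the path at M06-2X/def2-TZVP//B3LYP-D3(BJ)/def2-SVP in the gas phase. Set against B3LYP-D3(BJ)/def2-SVP, M06-2X/def2-TZVP//B3LYP-D3(BJ)/def2-SVP raises the barrier, counted from the minimum at the reactant end of the path, by 1.1 kcal/mol, both in electronic energy in the gas phase.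

A sceptic still has one level to ask. The last level assigns the saddle point a barrier in electronic energy above the minimum at the reactant end of the path at ωB97M-V/def2-TZVP//B3LYP-D3(BJ)/def2-SVP in the gas phase that comes to 33.3 kcal/mol. For the step as a whole it brings a -65.5 kcal/mol reaction energy in electronic energy between the minima at the two ends of the path at ωB97M-V/def2-TZVP//B3LYP-D3(BJ)/def2-SVP in the gas phase. Set against B3LYP-D3(BJ)/def2-SVP, ωB97M-V/def2-TZVP//B3LYP-D3(BJ)/def2-SVP moves the barrier, counted from the minimum at the reactant end of the path, by 0.8 kcal/mol, which counts as about the same, both in electronic energy in the gas phase.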